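`C[CH:2]=[N+:5]=[N-:1].COC[C:6]#[N:9]>>COC[C:6]1=[N:9][N:1]=[N:5][C@H:2]1C`

`C[CH:2]=[N+:5]=[N-:1].FC(F)(F)[C:6]#[N:9]>>C[C@H:2]1[N:5]=[N:1][N:9]=[C:6]1C(F)(F)F`

The two reactions shown share their class: either one, taken from left to right as drawn, is a 1,3-dipolar cycloaddition of a diazo compound to a cyano group. The methoxymethyl member and the trifluoromethyl member share one molecule on the left-hand side: a diazo compound in which C2, bearing a methyl group and a hydrogen, is double-bonded to N5, and N5 to N1, with a formal positive charge on N5 and a formal negative charge on N1. The other molecule on the left-hand side of each carries a cyano group, C6 triple-bonded to N9. The right-hand side of each is one molecule without formal charges, a five-membered ring that runs C2, N5, N1, N9, C6 and closes back on C2. Two new bonds stand there in both members, C2-C6 and N1-N9. C2-N5 drops to a single bond and C6-N9 drops to a double bond; no pair of atoms bonded on the left-hand side is unbonded on the right-hand side. The one group changed sits on C6, an atom whose bonds change: on the left-hand side on the cyano carbon, on the right-hand side on the ring carbon between C2 and N9. In the methoxymethyl member C6 bears a methylene carbon that carries the oxygen of the methoxy end; in the trifluoromethyl member C6 bears a carbon with three fluorine atoms.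

Only the kind of energy changes; level and medium stay B3LYP-D3(BJ)/def2-SVP and the gas phase; neither kind of energy has structures of its own: structures and harmonic frequencies are those of B3LYP-D3(BJ)/def2-SVP; both reaction energies are defined alike: the difference between the separate, relaxed molecules of the two sides, with the left-hand side subtracted; reaction energies are ranked with their signs, the more negative being the lower, and not ranked at 1.0 kcal/mol or less apart; the conditions behind a free energy are an ideal gas at 1 atm for each molecule, and 298.15 K; a product that is one molecule has less free motion than the two reactants had, and only the free energy counts that loss of entropy. In electronic energy the reaction energy of the methoxymethyl member is -16.0 kcal/mol and that of the trifluoromethyl member -21.5 kcal/mol: the trifluoromethyl member is lower in reaction energy by 5.5 kcal/mol. In free energy, 1.3 kcal/mol is computed as the reaction energy of the methoxymethyl member, -4.7 kcal/mol as that of the trifluoromethyl member; the difference comes to 6.0 kcal/mol, and the lower value belongs to the trifluoromethyl member. The difference, the trifluoromethyl member's reaction energy less the methoxymethyl member's, is what a formal exchange would cost or give: the trifluoromethyl member's reaction forwards together with the methoxymethyl member's backwards. The step from electronic energy to free energy changes the reaction energy of the methoxymethyl member by +17.3 kcal/mol and that of the trifluoromethyl member by +16.8 kcal/mol; with its sign, the difference is -5.5 kcal/mol before and -6.0 kcal/mol after the change, 0.5 kcal/mol apart. For this class the count runs over 47 pairs, which draw on 39 reactions: this change of the kind of energy shifts a reaction energy by 17.2 kcal/mol and the difference within a pair by 0.5 kcal/mol, median sizes; in eight pairs out of ten the difference changes by at most 1.3 kcal/mol; ranking is possible in electronic energy for 38 pairs: in free energy the ranking comes out the same in 29, opposite in none, too close to call in 9; this pair is part of that count. Given a further pair from this class, the difference in electronic energy is kept as the estimate in free energy, with 1.3 kcal/mol either way covering eight cases out of ten; in 29 of the 38 ranked pairs the lower member stays the same; for a single reaction energy the median shift is 17.2 kcal/mol, two times the difference's 0.5 kcal/mol or more; whether the harmonic treatment is right in itself, these counts do not say. In this pair the difference changes by 0.5 kcal/mol, within the rule's 1.3 kcal/mol; and the trifluoromethyl member keeps the lower reaction energy from electronic energy to free energy.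

How often such an estimate holds was counted on some computed cases of the class; for further cases it may hold less often.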